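`COC[C:3]#[C:8][C:7](C)(C)[O:6][S:1]C`

Notes on what the drawing shows. C7 carries two methyl groups, O6 and C8; S1 sits on O6 and carries one methyl group; C3 is the far alkyne carbon, with a methoxymethyl group on it, and C8 is its partner in the triple bond. The step as drawn: `COC[C:3]#[C:8][C:7](C)(C)[O:6][S:1]C>>COC[C:3](=[C:8]=[C:7](C)C)[S@:1](C)=[O:6]`. As drawn, from left to right, this step is a [2,3]-sigmatropic rearrangement of a propargylic sulfenate to an allenyl sulfoxide.

Reading the two sides: C3-S1 forms and C7-O6 breaks. In the same step C3-C8 drops from a triple to a double bond, C8-C7 rises to a double bond and O6-S1 rises to a double bond. At the transition state the reacting atoms S1, O6, C7, C8 and C3 form a ring of five atoms.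

From the structures one would expect a single closed-shell transition state with no intermediate. The forecaster reasoned that the C7-O6 bond should be weak at a tertiary centre. It expected soft and polarisable sulfur to accommodate the partial C3-S1 bond over a long distance. The forecaster thought this would keep the barrier in check. The forecaster argued that a strong and polar sulfur-oxygen double bond should outweigh the cost of turning the alkyne into an allene and of trading a carbon-oxygen single bond for a carbon-sulfur one. It concluded that the step should release energy.

So how high is the barrier? Convention for these notes first: unless the sentence names something else, read every energy as electronic energy at ωB97M-V/def2-TZVP on geometries from B3LYP-D3(BJ)/def2-SVP in the gas phase and every barrier as measured from the reactant at its lowest located minimum. The calculation starts from a barrier of 19.5 kcal/mol at ωB97M-V/def2-TZVP//B3LYP-D3(BJ)/def2-SVP in the gas phase, in electronic energy, above the reactant at its lowest located minimum. The blind forecast of 19.0 kcal/mol for the barrier in electronic energy above the reactant at its lowest located minimum at ωB97M-V/def2-TZVP//B3LYP-D3(BJ)/def2-SVP in the gas phase was 0.5 kcal/mol too low, which counts as a hit.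

Now walk through the kinds of energy. Next on the ladder comes a barrier of 18.2 kcal/mol at ωB97M-V/def2-TZVP//B3LYP-D3(BJ)/def2-SVP in the gas phase, in electronic energy with zero-point energy, above the reactant at its lowest located minimum. Enthalpy gives a barrier of 18.0 kcal/mol at ωB97M-V/def2-TZVP//B3LYP-D3(BJ)/def2-SVP in the gas phase, in enthalpy, above the reactant at its lowest located minimum.

The free energy of activation is the free-energy difference between the saddle point and the reactant, the quantity that enters a rate. The harmonic treatment gives a barrier of 19.1 kcal/mol at ωB97M-V/def2-TZVP//B3LYP-D3(BJ)/def2-SVP in the gas phase, in free energy (harmonic, 1 atm), above the reactant at its lowest located minimum. The low-mode treatment gives a barrier of 18.5 kcal/mol at ωB97M-V/def2-TZVP//B3LYP-D3(BJ)/def2-SVP in the gas phase, in free energy (low modes after Grimme, 1 atm), above the reactant at its lowest located minimum. Switching the standard state, the harmonic treatment gives a barrier of 19.1 kcal/mol at ωB97M-V/def2-TZVP//B3LYP-D3(BJ)/def2-SVP in the gas phase, in free energy (harmonic, 1 M), above the reactant at its lowest located minimum. The low-mode treatment there gives a barrier of 18.5 kcal/mol at ωB97M-V/def2-TZVP//B3LYP-D3(BJ)/def2-SVP in the gas phase, in free energy (low modes after Grimme, 1 M), above the reactant at its lowest located minimum.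

Now keep the geometries and change the level. The barrier in electronic energy above the reactant at its lowest located minimum in the gas phase, always with the saddle point and the minima on both sides as optimised at B3LYP-D3(BJ)/def2-SVP, comes to 17.4 kcal/mol at B3LYP-D3(BJ)/def2-SVP, 18.9 kcal/mol at B3LYP/6-31G(d), 18.9 kcal/mol at ωB97X-D/def2-TZVP and 19.5 kcal/mol at ωB97M-V/def2-TZVP. Against the geometry's own level, from B3LYP-D3(BJ)/def2-SVP to B3LYP/6-31G(d)//B3LYP-D3(BJ)/def2-SVP the barrier, counted from the reactant at its lowest located minimum, rises by 1.5 kcal/mol; both barriers are in electronic energy in the gas phase. Likewise, from B3LYP-D3(BJ)/def2-SVP to ωB97X-D/def2-TZVP//B3LYP-D3(BJ)/def2-SVP the barrier, counted from the reactant at its lowest located minimum, rises by 1.5 kcal/mol; both barriers are in electronic energy in the gas phase.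

Last, where the step leads. The path has a reaction energy of 5.3 kcal/mol at B3LYP-D3(BJ)/def2-SVP in the gas phase, in electronic energy, between the minima at the two ends of the path. It also has a reaction energy of -2.6 kcal/mol at ωB97M-V/def2-TZVP//B3LYP-D3(BJ)/def2-SVP in the gas phase, in electronic energy, between the minima at the two ends of the path. The step ends with a reaction energy of -2.3 kcal/mol at ωB97M-V/def2-TZVP//B3LYP-D3(BJ)/def2-SVP in the gas phase, in electronic energy, between the reactant and the product, each at its lowest located minimum. The blind forecast of -17.0 kcal/mol for the reaction energy in electronic energy between the reactant and the product, each at its lowest located minimum at ωB97M-V/def2-TZVP//B3LYP-D3(BJ)/def2-SVP in the gas phase was 14.7 kcal/mol too low.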